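A: The forecaster thought of one thing on seeing `Cc1cc(C2CCC2)c[n:9][c:8]1[N:1]=[N+:4]=[N-:5]>>Cc1cc(C2CCC2)c[n:9]2[c:8]1[n:1][n:4][n:5]2`: the ring nitrogen N9 would attack N5, the far end of the azide.

The step drawn here, read from left to right, is an azide-tetrazole ring closure.

B: Read the structure out for me first. What is attached where?

A: The six-membered ring holds N9 next to C8, and C8 carries the azide chain N1, N4, N5. The other ring neighbour of C8 bears the methyl group, and the carbon across the ring from C8 bears the cyclobutyl group. In the drawing N4 has the formal plus charge and N5 the formal minus charge.

B: Which bonds must change?

A: N9-N5 forms, and no bond is drawn as breaking. The product carries a five-membered ring fused to the six-membered ring.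

B: With nothing broken, where did the forecaster look for a cost?

A: The forecaster reasoned that the cost would come from bending the linear azide toward N9. It also thought, mistakenly, that pyramidalizing the ring nitrogen would add to that cost, but that nitrogen attacks with its in-plane lone pair and stays planar. The forecaster assumed that the azide would lie turned away in its lowest minimum, which is probably wrong, as the neighbouring methyl group favours the azide turned toward N9. From that assumption it reasoned that the azide would have to rotate first, so a conformational cost would come on top of the cyclization itself.

B: And the two groups on the ring?

A: The forecaster reasoned that the methyl group would be a mild donor toward N9. It thought that the cyclobutyl group would do little, and it judged that neither would change the picture from the parent azidopyridine.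

B: So the barrier estimate rested on bending, pyramidalizing and turning?

A: The forecaster guessed its barrier from those assumed costs.

B: What about the geometry at the top?

A: The forecaster reasoned that the forming bond would be stretched well beyond the final nitrogen-nitrogen single bond. It pictured the transition state between the open and closed forms, with no strong bias toward either. The forecaster concluded that the transition state would be central.

B: Then to the calculation. What does the path look like?

A: The path has a single stage. The saddle point on it has a single imaginary frequency of 260i cm-1.

B: How high is it? Name your terms before you answer.

A: Energies are given in electronic energy at ωB97M-V/def2-TZVP//B3LYP-D3(BJ)/def2-SVP in the gas phase and a barrier is counted from the reactant at its lowest located minimum, unless something else is named. In the calculation, level after level on the same structures (the saddle point and the minima on both sides, from B3LYP-D3(BJ)/def2-SVP), the barrier in electronic energy above the reactant at its lowest located minimum in the gas phase reads 20.3 kcal/mol at B3LYP-D3(BJ)/def2-SVP, 18.1 kcal/mol at B3LYP/6-31G(d), 20.5 kcal/mol at PBE0-D3(BJ)/def2-SVP, 21.6 kcal/mol at ωB97X-D/def2-TZVP and 20.0 kcal/mol at ωB97M-V/def2-TZVP. The blind forecast of 23.0 kcal/mol for the barrier in electronic energy above the reactant at its lowest located minimum at ωB97M-V/def2-TZVP//B3LYP-D3(BJ)/def2-SVP in the gas phase came out 3.0 kcal/mol too high.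

B: Where does the closed form lie relative to the open one?

A: The step carries a -6.5 kcal/mol reaction energy between the reactant and the product, each at its lowest located minimum, in electronic energy at ωB97M-V/def2-TZVP//B3LYP-D3(BJ)/def2-SVP in the gas phase.

B: And with a continuum around the molecule? Two models for each of two media, I take it.

A: Yes, and here is the first medium. Going from the gas phase to a conductor-like polarizable continuum model of acetonitrile at B3LYP-D3(BJ)/def2-SVP, in electronic energy, lowers the barrier, counted from the reactant at its lowest located minimum, by 1.3 kcal/mol. With its second model, going from the gas phase to the SMD (solvation model based on density) continuum model of acetonitrile at B3LYP-D3(BJ)/def2-SVP, in electronic energy, lowers the barrier, counted from the reactant at its lowest located minimum, by 2.0 kcal/mol. Now the other medium. Going from the gas phase to a conductor-like polarizable continuum model of toluene at B3LYP-D3(BJ)/def2-SVP, in electronic energy, moves the barrier, counted from the reactant at its lowest located minimum, by 0.6 kcal/mol: the two values count as about the same. With its second model, going from the gas phase to the SMD (solvation model based on density) continuum model of toluene at B3LYP-D3(BJ)/def2-SVP, in electronic energy, lowers the barrier, counted from the reactant at its lowest located minimum, by 1.2 kcal/mol.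

B: Back to the new bond. Start from the closed ring.

A: The optimised structure has N9-N5 at 1.35 Å at the product end of the path.

B: And at the transition state?

A: There the calculation has N9-N5 at 2.00 Å at the transition state. The forecast of 2.00 Å for N9-N5 came out exactly right, which counts as a hit.

B: What do the electrons show on the two nitrogens that meet?

A: By bond order is meant the Wiberg bond order in the IAO basis, by charge the IAO charge, at B3LYP-D3(BJ)/def2-SVP. The attacking atom starts as N9 with a charge of -0.31 e at the reactant end of the path, and the saddle point has N9 with a charge of -0.18 e at the transition state. The azide end starts as N5 with a charge of -0.14 e at the reactant end of the path, and the saddle point has N5 with a charge of -0.08 e at the transition state.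

B: How far have the bonds come?

A: The computed structure shows a bond order of 0.44 for N9-N5, along with a bond order of 1.16 for C8-N1 and a bond order of 2.09 for N4-N5. N9-N5 stands at 36% of its change in bond order.

B: So where on the path does the transition state stand?

A: The blind forecast that the transition state would be central does not hold: the transition state is early.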